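On seeing `COc1ccc(/[CH:8]=[S+:1]/[O-:3])cc1.FC(F)(F)[C:4]#[CH:2]>>COc1ccc([C@@H:8]2[S:1][O:3][C:4](C(F)(F)F)=[CH:2]2)cc1`, the forecaster thought of a carbon-sulfur-oxygen dipole adding across a triple bond. The step drawn here, read from left to right, is a 1,3-dipolar cycloaddition of a sulfine (a thiocarbonyl oxide) to an alkyne. Partner A is `COc1ccc(/[CH:8]=[S+:1]/[O-:3])cc1`, which bears S1, O3 and C8, and partner B is `[CH:2]#[C:4]C(F)(F)F`, which bears C2 and C4.

Before anything is estimated, what does the drawing itself settle? C8 carries the para-methoxyphenyl group and is bonded to S1, which is bonded to O3. C4 carries the trifluoromethyl group, and C2 is the terminal alkyne carbon. Two bonds form, C8-C2 and O3-C4, and they close a ring of five atoms. C8-S1 drops to a single bond, and C2-C4 is drawn triple on the left and double on the right. The drawing leaves three things open: the lengths of the new bonds at the transition state, the height of the barrier, and the place of the transition state along the path.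

What could one reason from the structures alone? The forecaster reasoned that the para-methoxyphenyl group would feed electron density through the ring into C8. That carbon should then be the more nucleophilic end of the dipole. The forecaster argued that the trifluoromethyl group would polarize the alkyne and make C2 the electrophilic site. C8 should reach for C2, and the oxygen end should close on C4. The forecaster expected the carbon-carbon interaction to carry the bonding at the transition state. C8-C2 should then be appreciably shorter than O3-C4, and the forecaster guessed a distance for each.

A triple bond should be stiff, and bending its substituents should be costly. The forecaster reasoned that the strong donor-acceptor match would lower that cost, and it guessed a barrier above the complex from there. Two sigma bonds would form at the expense of two pi bonds, and the step should be strongly exothermic. The forecaster concluded that the transition state should sit early, with both bonds still long.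

What does the path look like in the calculation? The path runs in one stage, and its transition state has a single imaginary frequency of 432i cm-1. At that saddle point the reacting atoms form a ring of five atoms.

How long are the two new bonds there? The optimised structure has C8-C2 at 2.26 Å at the transition state. The forecast of 2.15 Å for C8-C2 came out 0.11 Å too short, which counts as a hit. The carbon-oxygen contact comes in with O3-C4 at 2.07 Å. The forecast of 2.45 Å for O3-C4 came out 0.38 Å too long. The guess that C8-C2 would be appreciably shorter than O3-C4 does not hold: it is the longer of the two.

How high is the climb, then? Unless something else is named, an energy here is an electronic energy at ωB97M-V/def2-TZVP on geometries from B3LYP-D3(BJ)/def2-SVP in the gas phase, and a barrier is counted from the complex of the two partners. What does it cost to bend the two partners into their transition-state shapes, and what does their contact pay back? The 9.5 kcal/mol of electronic energy to distort partner A, the 9.9 kcal/mol of electronic energy to distort partner B and the electronic interaction energy of -11.6 kcal/mol between them add up to the barrier of 7.8 kcal/mol in electronic energy above the separated molecules at B3LYP-D3(BJ)/def2-SVP in the gas phase. The calculation gives a 19.2 kcal/mol barrier in electronic energy above the complex of the two partners at ωB97M-V/def2-TZVP//B3LYP-D3(BJ)/def2-SVP in the gas phase. The blind forecast of 20.0 kcal/mol for the barrier in electronic energy above the complex of the two partners at ωB97M-V/def2-TZVP//B3LYP-D3(BJ)/def2-SVP in the gas phase came out 0.8 kcal/mol too high, which counts as a hit.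

What does the whole step release? The full path carries a -52.9 kcal/mol reaction energy in electronic energy between the minima at the two ends of the path at ωB97M-V/def2-TZVP//B3LYP-D3(BJ)/def2-SVP in the gas phase.

Which frontier orbitals face each other across the smaller gap? The gap from the HOMO of partner A to the LUMO of partner B at B3LYP-D3(BJ)/def2-SVP, 5.5 eV, is smaller than the gap from the HOMO of partner B to the LUMO of partner A at B3LYP-D3(BJ)/def2-SVP, 6.5 eV. And how much charge has crossed by the saddle point? The bond orders are of Wiberg's kind, in the IAO basis and the charges are IAO charges, at B3LYP-D3(BJ)/def2-SVP. Partner A has given up 0.04 e of charge at the transition state, and partner B has taken up 0.04 e of charge at the transition state.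

The last question is how far the bonds have come. For scale, the product ring holds C8-C2 at 1.51 Å at the product end of the path and O3-C4 at 1.35 Å. In bond order the saddle point shows C8-C2 with a bond order of 0.31 at the transition state and O3-C4 with a bond order of 0.31. Beside them stand C8-S1 with a bond order of 1.29, C2-C4 with a bond order of 2.49 and S1-O3 with a bond order of 1.15. The two forming bonds have made 29% of their change in bond order on average. The blind forecast that the transition state would be early holds: this is an early transition state.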